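The forecaster had the two drawn structures, the list of bonds that change, and the method to be used. It had no geometry and no energy. The starting material is `C[O:7][C@@:2](C)(O)[C@@H:6](C)[OH:3]` and the product is `C[O:7][C@@H:6](C)[C:2](C)(O)[OH:3]`. On the drawing, the methoxy oxygen O7 sits on C2, which also carries a methyl group and a hydroxyl group that stays where it is. The neighbouring carbon C6 carries a methyl group, a hydrogen and the hydroxyl oxygen O3. In the product the two oxygens have swapped carbons. C2-O7 breaks and C6-O3 breaks, while C2-O3 forms and C6-O7 forms. The bond between the two carbons is the same in both drawings, and no hydrogen moves.

The forecaster pictured both oxygens bridging the two carbons at once, in a single double shift. It reasoned that loosening two strong bonds in one event should be costly. The hydroxyl group that remains on C2 was thought to help by feeding electron density toward C2 as the methoxy group departs, and the forecaster judged that help and that of the methyl groups to be slight. The forecaster thought neither oxygen group an exceptional leaving group or nucleophile. From this it expected a barrier of the size it associated with swaps of oxygen groups of this kind. The forecaster judged the swap to be close to thermoneutral, so it expected a central transition state. Both breaking bonds should then be stretched to like degree. The forecaster argued that the methoxy oxygen leaves a little less readily than it attacks C6, so it guessed that C2-O7 would be slightly the longer of the two breaking bonds.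

Now to the optimised saddle point, where the reacting atoms C2, O3, C6 and O7 form a ring of four atoms. The methoxy bond starts from a C2-O7 distance of 1.41 Å at the reactant end of the path, and the stretched bond shows a C2-O7 distance of 2.11 Å at the transition state. The forecast of 1.97 Å for C2-O7 came out 0.14 Å too short, which counts as a hit. The hydroxyl bond on the other carbon starts from a C6-O3 distance of 1.41 Å at the reactant end of the path and reaches a C6-O3 distance of 1.89 Å at the transition state. On this second bond, the forecast of 1.92 Å for C6-O3 came out 0.03 Å too long, which counts as a hit. The two new contacts can be set side by side: C6-O7 at the transition state, 1.98 Å, is shorter than C2-O3, 2.02 Å.

Lengths are one way to look at the bonding; bond orders are another. For these, the bond orders are of Wiberg's kind, in the IAO basis and the charges are IAO charges, at B3LYP-D3(BJ)/def2-SVP. Among the breaking bonds, C2-O7 has made 79% of its change in bond order at the transition state and C6-O3 has made 58% of its change in bond order. Among the forming bonds, C2-O3 has made 29% of its change in bond order and C6-O7 has made 34% of its change in bond order. Over the whole set, the four forming and breaking bonds have made 50% of their change in bond order on average. As to where the saddle point lies, the blind forecast that the transition state would be central holds: this is a central transition state.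

The oxygens also change in charge. The calculation has O7 with a charge of -0.40 e at the reactant end of the path and O7 with a charge of -0.59 e at the transition state. Its partner appears as O3 with a charge of -0.55 e at the reactant end of the path and O3 with a charge of -0.68 e at the transition state.

What remains is the energy. For everything that comes next, the level is ωB97M-V/def2-TZVP//B3LYP-D3(BJ)/def2-SVP in the gas phase and the energies are given in electronic energy, unless something else is named; a barrier is counted from the minimum at the reactant end of the path. The two ends of the swap are separated by a reaction energy of 0.9 kcal/mol in electronic energy between the minima at the two ends of the path at ωB97M-V/def2-TZVP//B3LYP-D3(BJ)/def2-SVP in the gas phase. The same geometries were given to three methods: on the geometries optimised at B3LYP-D3(BJ)/def2-SVP, the saddle point's and those of the minima on both sides, the barrier in electronic energy above the minimum at the reactant end of the path in the gas phase comes to 82.0 kcal/mol at B3LYP-D3(BJ)/def2-SVP, 92.3 kcal/mol at M06-2X/def2-TZVP and 86.0 kcal/mol at ωB97M-V/def2-TZVP. For the height of the climb, the blind forecast of 42.0 kcal/mol for the barrier in electronic energy above the minimum at the reactant end of the path at ωB97M-V/def2-TZVP//B3LYP-D3(BJ)/def2-SVP in the gas phase came out 44.0 kcal/mol too low.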